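How far have the two new bonds come when this step reaches its transition state? I start from the drawing: `CCC[C:1]#[N+:4][CH2-:9].C[C:5](C)=[N:7]CC#N>>CCC[C:1]1=[N:4][CH2:9][N:7](CC#N)[C:5]1(C)C`. The step drawn here, read from left to right, is a 1,3-dipolar cycloaddition of a nitrile ylide to an imine. Partner A is `[CH2-:9][N+:4]#[C:1]CCC`, which bears C1, N4 and C9, and partner B is `C[C:5](C)=[N:7]CC#N`, which bears C5 and N7.

I read partner A atom by atom. C1 carries a propyl chain and is triple-bonded to N4. N4 bears the formal plus charge. C9 is a methylene end with the formal minus charge. Partner B next. C5 carries two methyl groups and is double-bonded to N7. N7 carries a methylene with a cyano group on it. The product is a five-membered ring. Two bonds form: C1-C5 and C9-N7. C5-N7 drops to a single bond. The triple bond of partner A ends up double in the product.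

My questions are plain. Which partner gives electrons? How far has each bond come at the transition state? How high is the barrier, and where does the step end?

I take the electrons first. Which pairing of frontier orbitals has the narrower gap? The gap from the HOMO of partner B to the LUMO of partner A at B3LYP-D3(BJ)/def2-SVP, 7.0 eV, is larger than the gap from the HOMO of partner A to the LUMO of partner B at B3LYP-D3(BJ)/def2-SVP, 4.7 eV. Does charge actually move from partner A to partner B? Charges are IAO charges and bond orders are Wiberg bond orders in the IAO basis, at B3LYP-D3(BJ)/def2-SVP. Partner A has given up 0.23 e of charge at the transition state, and partner B has taken up 0.23 e of charge at the transition state. Two atoms deserve a look. I compare C1 with a charge of -0.09 e at the reactant end of the path and C1 with a charge of 0.06 e at the transition state. I also compare N7 with a charge of -0.31 e at the reactant end of the path and N7 with a charge of -0.38 e at the transition state.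

Now the saddle point. The calculation finds a single imaginary frequency of 286i cm-1. The optimised structure has lengths of 2.18 Å for C1-C5 and 2.52 Å for C9-N7 at the transition state. For reference I take the product end: a C1-C5 distance of 1.54 Å at the product end of the path and a C9-N7 distance of 1.47 Å.

How much bonding stands behind those distances? The bond order of C9-N7 at the transition state, 0.20, is smaller than that of C1-C5, 0.33. I want this as progress. C1-C5 stands at 35% of its change in bond order at the transition state, and C9-N7 stands at 21% of its change in bond order. The two forming bonds have made 28% of their change in bond order on average. What about the bonds already present? I look at C5-N7 and C9-N4, and I find a bond order of 1.55 for C5-N7 and a bond order of 1.52 for C9-N4.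

Where does that place the saddle point between reactant and product? This is an early transition state. What shape does the path have? Along the path the bonds change in one stage. How does the motion divide between the new bonds? C1-C5 makes up 43% of the stretching of the two forming bonds in the imaginary mode, and C9-N7 makes up 57% of the stretching of the two forming bonds in the imaginary mode.

Only now do I turn to energy. Energies are given in electronic energy at ωB97M-V/def2-TZVP//B3LYP-D3(BJ)/def2-SVP in the gas phase and a barrier is counted from the separated molecules, unless something else is named. How high is the climb from partner A and partner B? The calculation gives a 3.3 kcal/mol barrier at ωB97M-V/def2-TZVP//B3LYP-D3(BJ)/def2-SVP in the gas phase, in electronic energy, above the separated molecules. Where does the step end? It ends at a reaction energy of -67.0 kcal/mol at ωB97M-V/def2-TZVP//B3LYP-D3(BJ)/def2-SVP in the gas phase, in electronic energy, between the separate, relaxed molecules of the two sides.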